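How far apart are the barriers of this step in two kinds of calculation, and what do I allow for on a next step of its kind?

Let us begin at the atoms that react in `C[C:5](C[CH:2]=[C:6](C)C)=[C:4]=N>>[H]/N=[C:4]1\[C:5]2(C)C[CH:2]2[C:6]1(C)C`: C5 bears a methyl group and a methylene group, C6 bears two methyl groups, and C2 bears one hydrogen and that same methylene group.

The bonds that change in this step: two carbon-carbon bonds form and two carbon-carbon double bonds become single bonds; the members of its class, steps that start from one molecule, drawn from a public data set and recomputed here, share this pattern. The class takes in which changing bonds share an atom and leaves out all else in a structure; in size the members go up to 9 non-hydrogen atoms.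

The reactant is an open-chain ketenimine: C5 is doubly bonded to C4, C4 is doubly bonded to a nitrogen carrying one hydrogen, and the methylene carbon links C5 to the alkene carbon C2, which is doubly bonded to C6. The one molecule reacts with itself. C5-C2 forms across the methylene carbon, and C6-C4 forms between the two outer atoms. C5-C4 drops to a single bond, and C6-C2 drops to a single bond.

The product is a fused bicycle: a four-membered ring of C4, C5, C2 and C6 shares the C5-C2 bond with a three-membered ring completed by the methylene carbon. C4 now bears two ring bonds and a double bond to the nitrogen, which stands outside the ring, while C5 and C6 each have four carbon neighbours.

The geometries come from B3LYP-D3(BJ)/def2-SVP; the barriers, electronic energies in the gas phase, count from the minimum at the reactant end of the path. At M06-2X/def2-TZVP this step's barrier is 41.1 kcal/mol, at ωB97M-V/def2-TZVP 39.9 kcal/mol: a move by -1.2 kcal/mol. Over 53 steps of the class, computed alike, that change has a median of -0.8 kcal/mol; its middle eight tenths run from -2.1 kcal/mol to +1.3 kcal/mol: this step lies inside that span. The class moves by -0.8 kcal/mol in the median, by less than its allowance; on a single step the median may help or not; the barrier at ωB97M-V/def2-TZVP of a next step computed alike is estimated by its barrier at M06-2X/def2-TZVP with the class's median added, give or take 2.1 kcal/mol: it held in eight of ten or more of these steps. Two distances for this step: 1.2 kcal/mol between its barriers at M06-2X/def2-TZVP and at ωB97M-V/def2-TZVP as they stand, 0.4 kcal/mol once the median is added (40.3 kcal/mol): the latter is within the allowance. This step belongs to the 53 steps counted.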